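How high is the barrier when this ring leaves its chair? The answer starts from the drawing: `[CH2:7]1[N:5]([CH2:2][CH2:4][CH:3]([CH2:1]1)[c:8]1cccc[n+]1[O-])[CH2:6]C(Nc1c(C)ccc(c1)[N+]([O-])=O)=O`. A benzene ring bearing a methyl group and a nitro group carries an amide nitrogen, and the amide carbonyl leads through the methylene C6 to the ring nitrogen N5. Across the ring from N5, C3 carries C8, part of a pyridine oxide ring. The moving part is the ring path C2-C4-C3-C1-C7-N5, which closes through the bond from N5 back to C2. What happens here is a piperidine ring leaving its chair. C8 on C3 is equatorial and C6 on N5 is axial in the starting chair. A chair with an axial group need not be the lower of the ring's two chairs. Both energies and geometries are those of OrbMol v2 (a neural network potential).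

The forecaster read the ring as an ordinary amine ring going from chair to twist-boat, with substituents at both ends of its axis through C3 and N5, and took the usual crest and twist-boat energies of the bare ring as a baseline. It judged that C6 on N5 already carried strain from contacts with the axial hydrogens on the ring carbons, and that leaving the chair would relieve some of it. It also reasoned that the lone pair on N5, in place of a hydrogen, eased the torsional cost around that atom, which pointed to a crest a little under the usual one. The group on C3 seemed to keep a roomy pseudo-equatorial place and add little strain. The forecaster took the side chain as the main factor: in the gas phase the amide hydrogen could reach the lone pair on N5 and, more strongly, the charged oxygen of the pyridine oxide, and a boat-like ring brought the groups on C3 and N5 closer together. It weighed that stabilising fold against the strain of folding and the chance that the bond was only partly formed along the path. It settled on a barrier a little below normal and an end form only slightly above the start.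

The calculation gives geometry first and energy after. The two minima are a chair and a boat-like form. The potential aims to copy ωB97M-V in def2-TZVPD. The total pucker of the ring is 0.55 Å in the chair, 0.53 Å at the saddle and 0.75 Å in the boat-like form. The total of the bond angles around N5 moves from about 335° through 343° in the transition structure to about 335°. Gas-phase electronic energy is meant, counted from the first minimum. The ring passes through a saddle point 8.9 kcal/mol above the start. The barrier is that of one starting conformer. The forecast of 8.5 kcal/mol for the barrier ended up 0.4 kcal/mol too low. Counted from the start, the final form is 4.4 kcal/mol higher. The profile also carries 4.5 kcal/mol for the reverse step. The guess of 3.0 kcal/mol for end minus start turned out 1.4 kcal/mol too low. The other chair lies beyond this step and was not computed.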